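Let us begin with what the forecaster could see: the structures, the two bonds that change and the conditions of the calculation. What it could not see is any number from that calculation. We write the step on the board as it was given: `n1c(N2CCN(C)CC2)n[c:5](c(SC)c1NC(C)C)[Cl:7].c1c[n-:1]cc1>>c1(nc(n[c:5](-[n:1]2cccc2)c1SC)N1CCN(CC1)C)NC(C)C.[Cl-:7]`. The drawing shows an attack of an anion on an aromatic carbon that carries a halogen. Reading the drawing, C5 bears Cl7 and stands in the ring between a ring nitrogen and the carbon with the methylthio group. The isopropylamino group and the methylpiperazinyl group sit on two other ring carbons. N1 is the nitrogen of the pyrrolide and carries the formal negative charge. C5-N1 forms and C5-Cl7 breaks, so chloride leaves as an anion.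

Now the reasoning, taken slowly. The forecaster reasoned that the isopropylamino and piperazinyl groups would push electron density into the ring and make it a poorer target. It judged the pyrrolide a weak nucleophile. It reasoned that the anion's charge would be shared around its ring. The forecaster also expected contacts between the two partners to be partly given up as the anion moved over to C5. It concluded that these effects would push the barrier up from what an activated ring would need.

For the transition state, the forecaster reasoned that C5-N1 would be fairly advanced because the ring would have to take on the charge before chloride could leave. It expected C5-Cl7 to be clearly stretched, since chloride would depart readily once C5 had become tetrahedral-like.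

Now we turn to the calculation. Energies and geometries were produced by a neural network potential, OrbMol v2. For the energies on the board, gas-phase electronic energy is meant, counted from the complex of both partners.

How high is the climb? The calculation gives a barrier that comes to 14.7 kcal/mol. The blind forecast of 20.0 kcal/mol for the barrier lay 5.3 kcal/mol too high. The balance of the whole step is a reaction energy that comes to -39.2 kcal/mol between the minima at either end, where the products lie together as one complex. One arrangement and conformer of the partners was followed, and a lower one may exist.

Next we draw the saddle point itself. Throughout, GFN2-xTB yielded both the charges and the Wiberg bond orders. The computed structure has C5-N1 measuring 2.07 Å in the transition state. The guess of 1.85 Å for C5-N1 came out 0.22 Å too short. The same bond carries a bond order of 0.34 for C5-N1. Beside this we write C5-N1 measuring 1.42 Å in the path's last minimum.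

Then we turn to the leaving chloride, with a bond order of 0.91 for C5-Cl7 at the saddle. On the board we set C5-Cl7 measuring 1.75 Å at the path's start beside C5-Cl7 of length 1.77 Å in the transition state. The forecast of 2.10 Å for C5-Cl7 was 0.33 Å too long. The potential imitates ωB97M-V/def2-TZVPD. A correction fitted to DFT on similar steps lowered the energy of the saddle point by three tenths of a kcal/mol.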